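Trifluoromethyl member: `COC(=O)[N-:9]/[N+:6](C)=[N:5]/C.FC(F)(F)[C:3]#[CH:7]>>COC(=O)[N:9]1[N:6](C)[N:5](C)[CH:7]=[C:3]1C(F)(F)F`

Methoxy member: `COC(=O)[N-:9]/[N+:6](C)=[N:5]/C.CO[C:3]#[CH:7]>>COC(=O)[N:9]1[N:6](C)[N:5](C)[CH:7]=[C:3]1OC`

One class holds both reactions shown: taken from left to right as drawn, either one is a 1,3-dipolar cycloaddition of an azimine to an alkyne.

One swap separates the two drawings: the trifluoromethyl member has a trifluoromethyl group on C3, and the methoxy member has a methoxy group there, bound through its oxygen. The rest of these notes covers both. Left-hand side: two separate molecules. One is the azimine, a chain of three nitrogens with a methyl group on N5, a methyl group on N6 and the ester group on N9; N6 carries the formal plus charge, N9 the formal minus charge. The other is the alkyne, with C3 triple-bonded to C7, a hydrogen on C7 and the varied group on C3. Right-hand side: one uncharged molecule, with a ring of five atoms: N9, N6, N5, C7 and C3. Two bonds form, N5-C7 and N9-C3. N5-N6 drops to a single bond. C7-C3 is a triple bond on the left-hand side and a double bond on the right-hand side. No labelled pair of atoms loses its connection. The varied group sits directly on C3, an atom whose bonds change: on the left-hand side C3 is an alkyne carbon, and on the right-hand side it is the ring carbon bonded to N9.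

For both members the reaction energy is taken between the separate, relaxed molecules of the two sides, right-hand side less left-hand side; a difference of 1.0 kcal/mol or less is too close to call; above that, the lower reaction energy is the more negative or less positive one; the structures of reactants and products were optimised once, at B3LYP-D3(BJ)/def2-SVP, and both levels use them; only the level changes; the reaction energies stay electronic and in the gas phase.

The reaction energies at M06-2X/def2-TZVP are -64.0 kcal/mol (the trifluoromethyl member) and -66.1 kcal/mol (the methoxy member): the methoxy member is lower in reaction energy by 2.1 kcal/mol.

The trifluoromethyl member's reaction energy at ωB97M-V/def2-TZVP amounts to -66.4 kcal/mol, the methoxy member's to -69.7 kcal/mol; the difference comes to 3.3 kcal/mol, and the lower value belongs to the methoxy member.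

The methoxy member's reaction energy less the trifluoromethyl member's equals the energy of an exchange on paper, in which the methoxy member's reaction runs forwards and the trifluoromethyl member's backwards.

The step from M06-2X/def2-TZVP to ωB97M-V/def2-TZVP changes the reaction energy of the trifluoromethyl member by -2.4 kcal/mol and that of the methoxy member by -3.6 kcal/mol: the difference goes from -2.1 kcal/mol to -3.3 kcal/mol, a change of 1.2 kcal/mol.

For 570 pairs from 377 reactions of the class, 0.3 kcal/mol is the median size of a difference's change, 2.8 kcal/mol that of a reaction energy's shift; in eight pairs out of ten the change is 0.7 kcal/mol or less; 473 pairs can be ranked at M06-2X/def2-TZVP, and at ωB97M-V/def2-TZVP the ranking is unchanged in 444, reversed in none and lost, as too close, in 29; this pair is part of that count.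

If a further pair from the class is to be judged, estimate the difference at ωB97M-V/def2-TZVP by the one at M06-2X/def2-TZVP; eight times out of ten the two lie within 0.7 kcal/mol; in 444 of the 473 ranked pairs the lower member stays the same; for a single reaction energy the median shift is 2.8 kcal/mol, two times the difference's 0.3 kcal/mol or more; what is measured is the change of level, not the error of either level.

This pair's own difference changes by 1.2 kcal/mol between the two settings, outside the rule's 0.7 kcal/mol; at M06-2X/def2-TZVP as at ωB97M-V/def2-TZVP, the lower reaction energy belongs to the methoxy member.

How often such an estimate holds was counted on some computed cases of the class; for further cases it may hold less often.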